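How high is the barrier of this step, when one saddle point seems to carry so many numbers?

Start with the drawing: `F[C:8]1=[C:1](Cl)[C@@H:6]2CC[C@H:4]1[C:7]2=[O:3]>>[O+:3]#[C-:7].F[C:8]1=[CH:4]CC[CH:6]=[C:1]1Cl`. On the left, C8 carries fluorine and C1 carries chlorine, and these two carbons share a double bond. C1 is joined to C6, and C8 is joined to C4. C7 carries O3 as a carbonyl group and bridges C4 and C6, and a chain of two methylene groups links C4 and C6 as well. The bonds C4-C7 and C6-C7 break, and C7 leaves with O3. C4-C8 and C1-C6 each rise to a double bond, C7-O3 rises to a triple bond, and C8-C1 drops to a single bond. As drawn, from left to right, this step is a cheletropic loss of carbon monoxide from a cyclic ketone to a diene.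

The forecaster judged that both bonds to C7 would break in one symmetry-allowed motion, and it expected only modest reorganization on the way up. The forecaster reasoned that the pinched carbonyl bridge would be relieved. It expected that relief, the conjugated diene and the very strong carbon-oxygen bond of carbon monoxide to push the reaction downhill.

Now we need a convention: the level is ωB97M-V/def2-TZVP//B3LYP-D3(BJ)/def2-SVP in the gas phase and the energies are given in electronic energy, unless something else is named; a barrier is counted from the reactant at its lowest located minimum. On those terms the calculation gives a barrier in electronic energy above the reactant at its lowest located minimum at ωB97M-V/def2-TZVP//B3LYP-D3(BJ)/def2-SVP in the gas phase that comes to 36.3 kcal/mol. Concerning that height, the blind forecast of 25.0 kcal/mol for the barrier in electronic energy above the reactant at its lowest located minimum at ωB97M-V/def2-TZVP//B3LYP-D3(BJ)/def2-SVP in the gas phase lies 11.3 kcal/mol under the calculated value.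

Let us climb through the kinds of energy. With zero-point energy included, the saddle point stands at a barrier in electronic energy with zero-point energy above the reactant at its lowest located minimum at ωB97M-V/def2-TZVP//B3LYP-D3(BJ)/def2-SVP in the gas phase that comes to 33.7 kcal/mol. Enthalpy is the next kind, with a barrier in enthalpy above the reactant at its lowest located minimum at ωB97M-V/def2-TZVP//B3LYP-D3(BJ)/def2-SVP in the gas phase that comes to 34.1 kcal/mol. Free energy in its plain harmonic form brings a barrier in free energy (harmonic, 1 atm) above the reactant at its lowest located minimum at ωB97M-V/def2-TZVP//B3LYP-D3(BJ)/def2-SVP in the gas phase that comes to 33.0 kcal/mol.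

The treatment of low modes after Grimme places the entropy of each vibration between that of a harmonic oscillator and that of a free rotor, the closer to the rotor the softer the vibration, while zero-point energy and enthalpy stay harmonic. This treatment brings a barrier in free energy (low modes after Grimme, 1 atm) above the reactant at its lowest located minimum at ωB97M-V/def2-TZVP//B3LYP-D3(BJ)/def2-SVP in the gas phase that comes to 33.2 kcal/mol. The other standard state comes next, with a barrier in free energy (harmonic, 1 M) above the reactant at its lowest located minimum at ωB97M-V/def2-TZVP//B3LYP-D3(BJ)/def2-SVP in the gas phase that comes to 33.0 kcal/mol. Low modes after Grimme at that state bring a barrier in free energy (low modes after Grimme, 1 M) above the reactant at its lowest located minimum at ωB97M-V/def2-TZVP//B3LYP-D3(BJ)/def2-SVP in the gas phase that comes to 33.2 kcal/mol.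

Now keep the geometries and change the method. On the geometries optimised at B3LYP-D3(BJ)/def2-SVP, the saddle point's and those of the minima on both sides, the barrier in electronic energy above the reactant at its lowest located minimum in the gas phase comes to 33.2 kcal/mol at B3LYP-D3(BJ)/def2-SVP, 37.4 kcal/mol at PBE0-D3(BJ)/def2-TZVP, 38.5 kcal/mol at ωB97X-D/6-311+G(d,p), 41.1 kcal/mol at ωB97X-D/def2-SVP and 36.3 kcal/mol at ωB97M-V/def2-TZVP. Against the geometry's own level, in electronic energy in the gas phase, the change from B3LYP-D3(BJ)/def2-SVP to PBE0-D3(BJ)/def2-TZVP//B3LYP-D3(BJ)/def2-SVP raises the barrier, counted from the reactant at its lowest located minimum, by 4.2 kcal/mol. In the same comparison, in electronic energy in the gas phase, the change from B3LYP-D3(BJ)/def2-SVP to ωB97X-D/6-311+G(d,p)//B3LYP-D3(BJ)/def2-SVP raises the barrier, counted from the reactant at its lowest located minimum, by 5.3 kcal/mol. A third case completes it: in electronic energy in the gas phase, the change from B3LYP-D3(BJ)/def2-SVP to ωB97X-D/def2-SVP//B3LYP-D3(BJ)/def2-SVP raises the barrier, counted from the reactant at its lowest located minimum, by 7.8 kcal/mol.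

Finally, where does the step lead? The path ends with a reaction energy in electronic energy between the minima at the two ends of the path at ωB97M-V/def2-TZVP//B3LYP-D3(BJ)/def2-SVP in the gas phase that comes to 2.8 kcal/mol. Its two ends also show a reaction energy in electronic energy between the minima at the two ends of the path at B3LYP-D3(BJ)/def2-SVP in the gas phase that comes to 4.9 kcal/mol. The separated molecules show a reaction energy in electronic energy between the separate, relaxed molecules of the two sides at ωB97M-V/def2-TZVP//B3LYP-D3(BJ)/def2-SVP in the gas phase that comes to 4.8 kcal/mol. The blind forecast of -15.0 kcal/mol for the reaction energy in electronic energy between the separate, relaxed molecules of the two sides at ωB97M-V/def2-TZVP//B3LYP-D3(BJ)/def2-SVP in the gas phase lies 19.8 kcal/mol under the calculated value.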